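`CC[N+:8](=[CH2:9])[O-:1].C[N:2]=[CH2:5]`

C9-C5 and O1-N2 are the bonds to be made in `CC[N+:8](=[CH2:9])[O-:1].C[N:2]=[CH2:5]>>CC[N:8]1[CH2:9][CH2:5][N:2](C)[O:1]1`. As drawn, from left to right, this step is a 1,3-dipolar cycloaddition of a nitrone to an imine. This way round is one of two ways in which these two partners could add; calculation alone does not settle which way such partners take in an experiment. On the left stands the nitrone: N8 carries an ethyl group and a formal positive charge, O1 carries a formal negative charge, and C9 is a methylene end double-bonded to N8. Its partner is the imine: N2 carries a methyl group, and C5 is a methylene end double-bonded to N2. On the right stands one neutral molecule, a saturated five-membered ring of O1, N2, C5, C9 and N8. The new bond C9-C5 joins the two methylene ends, giving a carbon-carbon link between the partners. The new bond O1-N2 places the oxygen between the two nitrogens. C9-N8 drops to a single bond, and C5-N2 drops to a single bond. Both formal charges are gone from the product, where each ring nitrogen is bonded to three atoms. Electronic energies in the gas phase are used throughout; one set of geometries, optimised at B3LYP-D3(BJ)/def2-SVP, serves both levels; each reaction energy is taken between the separate, relaxed molecules of the two sides. For this step the calculation gives a reaction energy of -0.1 kcal/mol at B3LYP-D3(BJ)/def2-SVP and of 6.2 kcal/mol at B3LYP-D3(BJ)/def2-TZVP, a shift of +6.3 kcal/mol; the reaction energy's sign turns between the two levels. For this class (73 counted steps), the shift has its median at +7.7 kcal/mol; +6.9 kcal/mol to +9.6 kcal/mol holds eight of ten; this step, not one of those counted, lies under that span. As to a further step of the class, add 7.7 kcal/mol to the value at B3LYP-D3(BJ)/def2-SVP, and the result estimates its reaction energy at B3LYP-D3(BJ)/def2-TZVP, with a margin of 1.9 kcal/mol, that span's farthest reach from its median; such a margin covers the move from one level to the other and says nothing of the error left at the second. On this step: -0.1 kcal/mol plus 7.7 kcal/mol gives 7.6 kcal/mol; the calculation at B3LYP-D3(BJ)/def2-TZVP has 6.2 kcal/mol, a gap of 1.4 kcal/mol, inside the margin; a step beyond the span's end nearer the median can still lie inside the margin, which is the span's longer side. B3LYP-D3(BJ)/def2-TZVP puts this step's reaction energy too high: on the same geometries ωB97M-V/def2-TZVP gives -3.1 kcal/mol. Whether the step is uphill or downhill therefore depends on the level.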